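`C[C:1](=O)[N:6](N)[CH2:7][OH:2]`

The bonds that change in this step lie in a ring of four reacting atoms at the saddle point: C1, N6, C7 and O2. In the reactant `C[C:1](=O)[N:6](N)[CH2:7][OH:2]`, the acetyl carbon C1 and the methylene carbon C7 are both attached to N6, and C7 carries the hydroxyl oxygen O2. The products are `N[N:6]=[CH2:7]` and `C[C:1](=O)[OH:2]`. To reach them, the hydroxyl group has to pass from the methylene carbon to the acetyl carbon. In terms of bonds, C1-O2 forms, N6-C1 breaks and C7-O2 breaks, while C7-N6 rises to a double bond. The hydrogen on O2 stays where it is, and so do the amino group on N6 and the methyl group on C1. Read in this way, the reactant splits into two closed-shell molecules, one holding the two nitrogen atoms and the other the two oxygen atoms.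

The saddle point and the minima on both sides of it were optimised at B3LYP-D3(BJ)/def2-SVP in the gas phase; every other level discussed below enters as a single point on those structures. Two questions are then open for this case. How high is the barrier of such a four-membered exchange? And what becomes of that number when the energies are evaluated at the other levels? On conventions, energies are given in electronic energy at B3LYP-D3(BJ)/def2-SVP in the gas phase, unless something else is named, and a barrier is counted from the minimum at the reactant end of the path.

At the level of the geometries themselves, the step has a barrier in electronic energy above the minimum at the reactant end of the path at B3LYP-D3(BJ)/def2-SVP in the gas phase that comes to 60.3 kcal/mol. The same hybrid treatment with the dispersion term left out yields a barrier in electronic energy above the minimum at the reactant end of the path at B3LYP/def2-SVP//B3LYP-D3(BJ)/def2-SVP in the gas phase that comes to 60.6 kcal/mol. Next in the series, the single points deliver a barrier in electronic energy above the minimum at the reactant end of the path at M06-2X/def2-TZVP//B3LYP-D3(BJ)/def2-SVP in the gas phase that comes to 64.9 kcal/mol. The remaining level of the series assigns to the step a barrier in electronic energy above the minimum at the reactant end of the path at ωB97M-V/def2-TZVP//B3LYP-D3(BJ)/def2-SVP in the gas phase that comes to 61.2 kcal/mol.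

The reaction energies form a separate set. Across the step, the optimised minima are separated by a 3.5 kcal/mol reaction energy in electronic energy between the minima at the two ends of the path at B3LYP-D3(BJ)/def2-SVP in the gas phase. With the dispersion term removed, the result is a 1.2 kcal/mol reaction energy in electronic energy between the minima at the two ends of the path at B3LYP/def2-SVP//B3LYP-D3(BJ)/def2-SVP in the gas phase. The two remaining levels lead to an 8.2 kcal/mol reaction energy in electronic energy between the minima at the two ends of the path at M06-2X/def2-TZVP//B3LYP-D3(BJ)/def2-SVP in the gas phase and to a 6.5 kcal/mol reaction energy in electronic energy between the minima at the two ends of the path at ωB97M-V/def2-TZVP//B3LYP-D3(BJ)/def2-SVP in the gas phase.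

What these data show is limited to this one saddle point and these four levels. The shifts against the level of the geometries come in the same order. For the dispersion term, at B3LYP-D3(BJ)/def2-SVP, in electronic energy, the D3(BJ) dispersion term moves the barrier, counted from the minimum at the reactant end of the path, by 0.3 kcal/mol, which counts as about the same. Then, in electronic energy in the gas phase, the change from B3LYP-D3(BJ)/def2-SVP to M06-2X/def2-TZVP//B3LYP-D3(BJ)/def2-SVP raises the barrier, counted from the minimum at the reactant end of the path, by 4.6 kcal/mol. Finally, in electronic energy in the gas phase, the change from B3LYP-D3(BJ)/def2-SVP to ωB97M-V/def2-TZVP//B3LYP-D3(BJ)/def2-SVP moves the barrier, counted from the minimum at the reactant end of the path, by 0.8 kcal/mol, which counts as about the same.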